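In `O=C1C[CH:8](O)[CH2:4]1>>[H][H].O=C1C[C:8](O)=[CH:4]1`, a hydroxyl group sits on C8 and a ring carbonyl group stands next to C4. A hydrogen-hydrogen bond forms, two carbon-hydrogen bonds break and a carbon-carbon single bond becomes a double bond: this step and the other members of its class, steps that start from one molecule, taken from two public data sets and computed anew, share this pattern of bonds. Membership goes by the changing bonds and by which of them share an atom, not by what else the molecule bears; the largest member has 9 non-hydrogen atoms. The reactant, `O=C1C[CH:8](O)[CH2:4]1`, is a cyclobutanone, a carbocycle of four ring carbons with the hydroxyl group on the carbon across the ring from the carbonyl carbon. C8 bears H8 beside the oxygen, and its ring neighbours are C4 and an unlabelled methylene carbon. C4 is itself a methylene carbon, bearing H4 and one further hydrogen, and it links C8 to the carbonyl carbon. H8 and H4 stand on adjacent carbons, one hydrogen on each. The C8-H8 bond breaks, the C4-H4 bond breaks and the new H8-H4 bond forms, giving dihydrogen, `[H][H]`. At the saddle point, C8, C4, H8 and H4 form a ring of four atoms. C8-C4 rises to a double bond. The other product, `O=C1[CH:4]=[C:8](O)C1`, is a cyclobutenone: the new double bond joins C8, which now bears the hydroxyl group and no hydrogen, to C4, which now bears one hydrogen. Reactant and both products are drawn uncharged. Measured from the minimum at the reactant end of the path, the two barriers share one level, B3LYP-D3(BJ)/def2-SVP in the gas phase, which also gave geometries and harmonic frequencies; in this class one molecule passes through the saddle point. The zero-point energy is the vibrational energy left at absolute zero; the saddle point's share less the starting point's is added to the electronic barrier. -5.4 kcal/mol: that is the correction of this step, whose barrier is 92.2 kcal/mol in electronic energy and 86.8 kcal/mol with zero-point energy. 87 steps counted for the class: a median correction of -6.7 kcal/mol, four in five between -7.6 kcal/mol and -5.9 kcal/mol; this step's correction lies over that range. An estimate for a further step of the class: its electronic barrier with 6.7 kcal/mol taken off, give or take 0.9 kcal/mol; at least four counted steps in five bear that out. For this step the median correction gives 85.5 kcal/mol, the computed barrier 86.8 kcal/mol: a gap of 1.3 kcal/mol, outside the margin.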